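`O=c1o[cH:9][cH:3][cH:6][cH:1]1.O=C[C:4](Br)=[CH2:2]>>O=C[C@@:4]1(Br)[C@@H:9]2OC(=O)[C@@H:1]([CH:6]=[CH:3]2)[CH2:2]1`

`O=c1o[cH:9][cH:3][cH:6][cH:1]1.CC[C:4](C=O)=[CH2:2]>>CC[C@:4]1(C=O)[C@@H:9]2OC(=O)[C@@H:1]([CH:6]=[CH:3]2)[CH2:2]1`

One class holds both reactions shown: taken from left to right as drawn, either one is a Diels-Alder reaction of a 2-pyrone with an alkene.

The same pyrone stands on the left-hand side of the bromo member and of the ethyl member, and in both its partner is an alkene with an aldehyde group on C4 and a methylene end at C2. The right-hand side of each reaction holds a single bridged molecule. It has two bonds that the left-hand side lacks: C1-C2 forms between the pyrone ring carbon next to the carbonyl carbon and the methylene end, and C9-C4 forms between the pyrone ring carbon next to the ring oxygen and the substituted alkene carbon. These close a new all-carbon ring through C1, C2, C4, C9, C3 and C6, and the ester link of the pyrone now bridges C1 and C9. The double bonds C2-C4, C1-C6 and C3-C9 each drop to a single bond, and C6-C3 rises to a double bond. The one group that is changed stands on C4: a bromine atom in the bromo member, an ethyl group in the ethyl member. On the left-hand side C4 is a carbon of the alkene double bond, and on the right-hand side it is a ring carbon joined to C2 and C9, so on both sides the group sits directly on an atom whose bonds change.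

The level B3LYP-D3(BJ)/def2-SVP and electronic energy are common to the four reaction energies; structures are not part of the comparison: reactants and products are the gas-phase ones in both media; lower means further towards the negative; at 1.0 kcal/mol or less apart, two reaction energies are too close to call; right-hand side less left-hand side, taken between the separate, relaxed molecules of the two sides: that is either member's reaction energy.

Taken in the gas phase, the reaction energy is -24.1 kcal/mol in the bromo member's case and -20.6 kcal/mol in the ethyl member's: a difference of 3.5 kcal/mol, and the bromo member lies lower.

The bromo member has a reaction energy of -23.1 kcal/mol in a conductor-like polarizable continuum model of toluene, the ethyl member one of -19.9 kcal/mol: the bromo member is lower in reaction energy by 3.2 kcal/mol.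

The difference, the ethyl member's reaction energy less the bromo member's, is itself a reaction energy: that of a formal exchange, the ethyl member's reaction run forwards and the bromo member's run backwards.

The bromo member's reaction energy shifts by +1.0 kcal/mol between the gas phase and the conductor-like model of toluene; the ethyl member's shifts by +0.7 kcal/mol; the difference reads +3.5 kcal/mol in the gas phase and +3.2 kcal/mol in the conductor-like model of toluene and so changes by 0.3 kcal/mol.

From 125 reactions of this class 178 pairs were formed and counted: a pair's difference changes by a median of 0.2 kcal/mol, against 0.5 kcal/mol for a reaction energy alone, both as sizes; in eight pairs out of ten the change is 0.4 kcal/mol or less; of 124 pairs with a lower member in the gas phase, that member is still the lower in the conductor-like model of toluene in 120, the other one in none, and the call is too close in 4; that count includes this pair.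

On a further pair from this class, no correction is applied: the difference in the gas phase is taken over in the conductor-like model of toluene, and eight times out of ten that misses by 0.4 kcal/mol or less; in 120 of the 124 ranked pairs the lower member stays the same; the 0.2 kcal/mol of a difference compares with 0.5 kcal/mol for a reaction energy on its own: at least double; the accuracy of the continuum model is not what these counts test.

Carried over unchanged, this pair's difference would be off by 0.3 kcal/mol, within the 0.4 kcal/mol allowed; in the gas phase as in the conductor-like model of toluene, the lower reaction energy belongs to the bromo member.

How often such an estimate holds was counted on some computed cases of the class; for further cases it may hold less often.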